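Two bonds have to break in `Cc1ccc(-[n:9]2[n:4][n:7][c:8](-c3ccccc3)[n:6]2)cc1>>Cc1ccc([N-:9][N+:6]#[C:8]c2ccccc2)cc1.[N:4]#[N:7]`: C8-N7 and N9-N4. No new pair of atoms is joined, for every bond of the products already links the same two atoms in the ring. The reactant, `Cc1ccc(-[n:9]2[n:4][n:7][c:8](-c3ccccc3)[n:6]2)cc1`, is a tetrazole: a five-membered ring of four nitrogens and one carbon, read around as N9, N4, N7, C8, N6. It carries a para-tolyl group on N9 and a phenyl group on C8, and both groups stay on these atoms. N9 is the one ring nitrogen with three neighbours: N4, N6 and a tolyl carbon. C8 likewise has three neighbours: N6, N7 and a phenyl carbon. N4 and N7 are bonded to each other, lie between N9 and C8 in the ring, and bear no substituent. Cutting C8-N7 and N9-N4 therefore takes exactly this pair of atoms out of the ring. N4 and N7 leave as `[N:4]#[N:7]`, molecular nitrogen, and N4-N7, a ring bond in the tetrazole, is a triple bond in this product. What remains is the open chain `Cc1ccc([N-:9][N+:6]#[C:8]c2ccccc2)cc1`, with the tolyl group, N9, N6, C8 and the phenyl group in a row. N6 keeps both its neighbours, N9 and C8. C8-N6, also a ring bond in the tetrazole, is drawn as a triple bond in the chain. The chain carries a formal negative charge on N9 and a formal positive charge on N6, whereas the tetrazole as drawn carries no formal charge. Read backwards, the equation joins N9 and C8, the ends of the three-atom chain, to N4 and N7, the two ends of molecular nitrogen. One molecule gives two, and the ring is gone. The question now is how high the saddle point stands on the way from the tetrazole to this pair of products.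

No structure was relaxed in a solvent: each number there rests on single points at the gas-phase geometries and is set against the gas phase; energies are electronic, at B3LYP-D3(BJ)/def2-SVP, the barrier counted from the minimum at the reactant end of the path; 0.5 kcal/mol or less counts as about the same. In the calculation, the opening of the tetrazole carries a barrier of 39.0 kcal/mol in the gas phase. Acetonitrile raises the barrier by 1.6 kcal/mol in the conductor-like model and raises it by 2.5 kcal/mol in SMD. Toluene raises the barrier by 0.9 kcal/mol in the conductor-like model and raises it by 1.9 kcal/mol in SMD. Of the two solvents in the conductor-like model, acetonitrile gives the higher barrier, by 0.7 kcal/mol. By charge is meant the IAO charge. The labelled atoms are the ring atoms as drawn, N9, N4, N7, C8 and N6: C8-N7 and N9-N4 break at them, and C8-N6 and N4-N7 become the triple bonds of the products. The labelled atoms bear 0.52 e less charge, whatever its sign, at the transition state than at the reactant end of the path. Take 100 steps computed alike whose labelled atoms bear over 0.10 e less charge, signs aside, at the transition state: acetonitrile in the conductor-like model lowers the barrier in 31 of them, leaves it about the same in 36 and raises it in 33; this step is among the 33 with the higher barrier; in SMD acetonitrile raises this step's barrier.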